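A: Two bonds of `C[C:9]1([NH2:6])[N:3]=[CH:2][O:8][CH:4]=[CH:1]1` have to go: C9-C1 breaks and C4-O8 breaks. Nothing new forms between atoms that were unbonded.

B: And what is left behind?

A: Two fragments, `C/[C:9](=[N:3]/[CH:2]=[O:8])[NH2:6]` and `[CH:4]#[CH:1]`. In the drawings C9-N3 rises to a double bond, C2-N3 drops to a single bond, C2-O8 rises to a double bond, and the two carbons that leave end with a triple bond between them.

B: The amino nitrogen N6 and the methyl group both stay on C9?

A: Yes, both are carried along into the open-chain product.

B: What shape does the saddle point take?

A: At the saddle point the reacting atoms form a ring of six atoms.

B: Where do the structures come from?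

A: The saddle point and the minima on both sides were optimised at B3LYP-D3(BJ)/def2-SVP in the gas phase. Every other level is a single point on those geometries.

B: Then state your convention.

A: Throughout, energies are given in electronic energy at B3LYP-D3(BJ)/def2-SVP in the gas phase, unless something else is named, and a barrier is counted from the minimum at the reactant end of the path.

B: How high is the climb, and how does the number look at each of the other levels?

A: Taking one level after another, on the geometries optimised at B3LYP-D3(BJ)/def2-SVP, the saddle point's and those of the minima on both sides, the barrier in electronic energy above the minimum at the reactant end of the path in the gas phase comes to 57.5 kcal/mol at B3LYP-D3(BJ)/def2-SVP, 58.3 kcal/mol at B3LYP/def2-SVP, 61.7 kcal/mol at M06-2X/def2-TZVP and 61.1 kcal/mol at ωB97M-V/def2-TZVP.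

B: What about the energy between the two ends of the path?

A: The geometry's own level has a reaction energy of 23.0 kcal/mol in electronic energy between the minima at the two ends of the path at B3LYP-D3(BJ)/def2-SVP in the gas phase. With the dispersion term left out there is a reaction energy of 19.4 kcal/mol in electronic energy between the minima at the two ends of the path at B3LYP/def2-SVP//B3LYP-D3(BJ)/def2-SVP in the gas phase. Next comes a reaction energy of 23.9 kcal/mol in electronic energy between the minima at the two ends of the path at M06-2X/def2-TZVP//B3LYP-D3(BJ)/def2-SVP in the gas phase. The last of the four levels yields a reaction energy of 23.5 kcal/mol in electronic energy between the minima at the two ends of the path at ωB97M-V/def2-TZVP//B3LYP-D3(BJ)/def2-SVP in the gas phase.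

B: Back to the barrier. What does the dispersion term do to it?

A: In the calculation, at B3LYP-D3(BJ)/def2-SVP, in electronic energy, the D3(BJ) dispersion term moves the barrier, counted from the minimum at the reactant end of the path, by 0.9 kcal/mol, which counts as about the same.

B: And which way do the two remaining levels move it?

A: For the first of them, in electronic energy in the gas phase, the change from B3LYP-D3(BJ)/def2-SVP to M06-2X/def2-TZVP//B3LYP-D3(BJ)/def2-SVP raises the barrier, counted from the minimum at the reactant end of the path, by 4.2 kcal/mol.

B: And the other?

A: There, in electronic energy in the gas phase, the change from B3LYP-D3(BJ)/def2-SVP to ωB97M-V/def2-TZVP//B3LYP-D3(BJ)/def2-SVP raises the barrier, counted from the minimum at the reactant end of the path, by 3.6 kcal/mol.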